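The bonds to be made and broken can be read from the drawn step `C[SiH2:6][CH2:3]/[CH:9]=[CH:5]/Br>>C[SiH2:6][C@H:5](Br)[CH:9]=[CH2:3]`: Si6-C5 forms and Si6-C3 breaks. The step drawn here, read from left to right, is a 1,3-silyl shift of an allylsilane. In the reactant, silicon carries a methyl group and two hydrogens and is joined to the methylene carbon C3. C3 is joined to C9, and C9 is doubly bonded to C5, which bears the bromine. In the product, silicon stands on C5, which keeps its bromine and becomes a stereocentre, while C3 is now the terminal carbon of the alkene. C3-C9 rises to a double bond, and C9-C5 drops to a single bond.

The drawing leaves three things open. How high is the saddle point between these two structures? From which point on the energy surface is that height counted? And how far does the number move when the level of theory or the medium changes?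

Each answer needs a convention: read every energy as electronic energy at ωB97M-V/def2-TZVP on geometries from B3LYP-D3(BJ)/def2-SVP in the gas phase unless the sentence names something else, and every barrier as measured from the reactant at its lowest located minimum. With that convention, the passage from reactant to product meets a 50.6 kcal/mol barrier at ωB97M-V/def2-TZVP//B3LYP-D3(BJ)/def2-SVP in the gas phase, in electronic energy, above the reactant at its lowest located minimum. The count has a second starting point. The path itself ends on a minimum at its reactant side, and that minimum is a zero of its own. Counted from there, the step shows a 50.6 kcal/mol barrier at ωB97M-V/def2-TZVP//B3LYP-D3(BJ)/def2-SVP in the gas phase, in electronic energy, above the minimum at the reactant end of the path.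

Now the level of theory. The saddle point and the minima stay as they are, and only the energy evaluation changes. In the calculation, the barrier in electronic energy above the reactant at its lowest located minimum in the gas phase, always with the saddle point and the minima on both sides as optimised at B3LYP-D3(BJ)/def2-SVP, comes to 52.6 kcal/mol at B3LYP-D3(BJ)/def2-SVP, 52.6 kcal/mol at B3LYP-D3(BJ)/6-31G(d), 49.5 kcal/mol at M06-2X/def2-TZVP, 52.0 kcal/mol at ωB97X-D/def2-TZVP and 50.6 kcal/mol at ωB97M-V/def2-TZVP. Each level also has its shift against the level that optimised the geometries. One shift concerns the basis set alone: set against B3LYP-D3(BJ)/def2-SVP, B3LYP-D3(BJ)/6-31G(d)//B3LYP-D3(BJ)/def2-SVP moves the barrier, counted from the reactant at its lowest located minimum, by 0.0 kcal/mol, which counts as about the same, both in electronic energy in the gas phase. Another concerns a change of both functional and basis set, and set against B3LYP-D3(BJ)/def2-SVP, M06-2X/def2-TZVP//B3LYP-D3(BJ)/def2-SVP lowers the barrier, counted from the reactant at its lowest located minimum, by 3.1 kcal/mol, both in electronic energy in the gas phase. The third shift is of the same kind, and set against B3LYP-D3(BJ)/def2-SVP, ωB97X-D/def2-TZVP//B3LYP-D3(BJ)/def2-SVP moves the barrier, counted from the reactant at its lowest located minimum, by 0.6 kcal/mol, which counts as about the same, both in electronic energy in the gas phase.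

The medium comes last. Two solvents enter, each through two continuum models. For the first solvent, going from the gas phase to a conductor-like polarizable continuum model of toluene at B3LYP-D3(BJ)/def2-SVP, in electronic energy, moves the barrier, counted from the reactant at its lowest located minimum, by 0.5 kcal/mol, which counts as about the same. With its second model, going from the gas phase to the SMD (solvation model based on density) continuum model of toluene at B3LYP-D3(BJ)/def2-SVP, in electronic energy, moves the barrier, counted from the reactant at its lowest located minimum, by 0.1 kcal/mol, which counts as about the same. For the other solvent, going from the gas phase to a conductor-like polarizable continuum model of acetonitrile at B3LYP-D3(BJ)/def2-SVP, in electronic energy, moves the barrier, counted from the reactant at its lowest located minimum, by 0.9 kcal/mol, which counts as about the same. With its second model, going from the gas phase to the SMD (solvation model based on density) continuum model of acetonitrile at B3LYP-D3(BJ)/def2-SVP, in electronic energy, moves the barrier, counted from the reactant at its lowest located minimum, by 0.7 kcal/mol, which counts as about the same.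

Where does the path lead once the saddle point is passed? The step has a 0.6 kcal/mol reaction energy at B3LYP-D3(BJ)/def2-SVP in the gas phase, in electronic energy, between the minima at the two ends of the path. It also has a 0.7 kcal/mol reaction energy at ωB97M-V/def2-TZVP//B3LYP-D3(BJ)/def2-SVP in the gas phase, in electronic energy, between the minima at the two ends of the path.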